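The question is how the step `CN(C)C(=O)[CH:4]=[N+:6]=[N-:8].C[C:3]#[CH:2]>>CN(C)C(=O)[C@H:4]1[N:6]=[N:8][C:3](C)=[CH:2]1` runs along its path from the reactant end to the product end.

Two bonds have to be made, C4-C2 and N8-C3, and none is drawn as breaking. C4-N6 drops to a single bond, and the triple bond C2-C3 becomes a double bond. As drawn, from left to right, this step is a 1,3-dipolar cycloaddition of a diazo compound to an alkyne.

In the diazo compound, C4 carries one hydrogen and the dimethylamide group and is joined to N6 by a double bond. N6 bears a positive formal charge and N8, at the end of the chain, a negative one. In the alkyne, C2 is the terminal carbon with its hydrogen, and C3 bears the methyl group. So each end of the chain C4, N6, N8 gains a partner: C4 is bonded to C2 and N8 to C3 in the drawn product. The formal charges are gone there, N6 and N8 are joined by a double bond, and C3 and C2 by another. The drawn product holds a ring of five members. C4 keeps its hydrogen and the dimethylamide group, and C3 keeps the methyl group.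

With the structures read, the path comes next. Here the level is B3LYP-D3(BJ)/def2-SVP in the gas phase, energies are told in electronic energy and a barrier is measured from the complex of the two partners, save where something else is named. Bond orders are Wiberg bond orders in the IAO basis. Watch C4 with C2 and N8 with C3: at 3% of the stretch of the path in which the bonds change, the electronic energy at B3LYP-D3(BJ)/def2-SVP in the gas phase is 12.5 kcal/mol above the complex of the two partners, with C4-C2 at 2.53 Å (bond order 0.07), N8-C3 at 2.58 Å (0.06).

How high is the barrier? The calculation finds a 21.0 kcal/mol barrier in electronic energy above the complex of the two partners at B3LYP-D3(BJ)/def2-SVP in the gas phase. Beside it stands a 23.6 kcal/mol barrier in electronic energy above the complex of the two partners at ωB97M-V/def2-TZVP//B3LYP-D3(BJ)/def2-SVP in the gas phase.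

Where does the transition state lie? 31% of the stretch of the path in which the bonds change lies before the transition state. And what do the bond orders of the two forming bonds say of its position? The two forming bonds have made 28% of their change in bond order at the transition state, on average: by that measure (under 40% early, over 60% late) it is early; where it lies on the way, in per cent of the stretch, is another measure. The path has a single stage. At the transition state the reacting atoms form a ring of five atoms, and the carbonyl group on C4 is s-trans.

Beyond the transition state, look again at C4 with C2 and N8 with C3: at 98% of the stretch of the path in which the bonds change, the electronic energy at B3LYP-D3(BJ)/def2-SVP in the gas phase is 35.8 kcal/mol below the complex of the two partners, with C4-C2 at 1.54 Å (bond order 0.99), N8-C3 at 1.56 Å (0.99). At 98% of that stretch the path is not yet at its end: the energy there lies 9.0 kcal/mol above the minimum at the product end of the path. The step has a reaction energy that comes to -44.8 kcal/mol in electronic energy between the minima at the two ends of the path at B3LYP-D3(BJ)/def2-SVP in the gas phase.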